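The question: along what path, and over what barrier, does the step `COC(=O)[c:11]1[n:1][cH:2][cH:8][n:6][n:5]1.CS[CH:7]=[CH2:4]>>COC(=O)[C@:11]12[N:1]=[CH:2][C@H:8]([N:6]=[N:5]1)[CH2:4][C@H:7]2SC` run?

C11 carries the ester group and stands between the ring nitrogens N1 and N5. C8 carries a single hydrogen and stands between C2 and N6. In the other partner, C7 carries the sulfur with its methyl group, and C4 is a bare methylene end. Two bonds form, C11-C7 and C8-C4, so C11 and C8 become bridgeheads. In the drawn product three bridges link them: N1 and C2, N5 and N6, C7 and C4. N1-C2 and N5-N6 are drawn there as double bonds, and C7-C4 as a single bond.

As drawn, from left to right, this step is a Diels-Alder reaction of an azine with an alkene.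

The forecaster reasoned that the sulfur on C7 would push density onto C4 and make that end nucleophilic. It thought C8 would be the electrophilic partner of C4, so C8-C4 should change first. The forecaster argued that C11-C7 would lag because sulfur would stabilise C7. The forecaster pictured that second bond closing with no intermediate on the way, so the path should run in one stage. The forecaster judged that the transition state would be central, since the ring would be giving up its old bonding while the new bonds began to form. The forecaster reasoned that the ester group would lower the acceptor orbital of the ring. It expected the thioether to raise the donor orbital of the alkene, and it guessed a barrier from those two effects.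

Here the level is B3LYP-D3(BJ)/def2-SVP in the gas phase, energies are told in electronic energy and a barrier is measured from the complex of the two partners, save where something else is named. The bond orders are of Wiberg's kind, in the IAO basis.

The atoms to watch are C11, C7, C8 and C4. Once 2% of the stretch of the path in which the bonds change lies behind, the electronic energy at B3LYP-D3(BJ)/def2-SVP in the gas phase has come to 7.0 kcal/mol above the complex of the two partners; C11-C7 measures 2.79 Å (bond order 0.04), C8-C4 measures 2.56 Å (0.07).

Where does the transition state lie? The transition state is reached at 45% of the stretch of the path in which the bonds change. The blind forecast that the transition state would be central does not hold: at the transition state the two forming bonds stand, on average, at 39% of their change in bond order; under 40% counts as early and over 60% as late, so it is early; the per cent of the stretch measures something else, the place on the way.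

How high is the barrier? The calculation gives a 22.8 kcal/mol barrier above the complex of the two partners, in electronic energy at ωB97M-V/def2-TZVP//B3LYP-D3(BJ)/def2-SVP in the gas phase. The path itself has a 19.1 kcal/mol barrier above the complex of the two partners, in electronic energy at B3LYP-D3(BJ)/def2-SVP in the gas phase. The blind forecast of 21.0 kcal/mol for the barrier in electronic energy above the complex of the two partners at B3LYP-D3(BJ)/def2-SVP in the gas phase proved 1.9 kcal/mol too high, which counts as a hit.

Do C11-C7 and C8-C4 change together or one after the other? The blind forecast that C8-C4 would change before C11-C7 along the path holds: along the path C11-C7 lags behind C8-C4. C8-C4 is half changed at 43% of the stretch of the path in which the bonds change, and C11-C7 is half changed at 68% of that stretch. The blind forecast that the path would run in one stage holds: the path runs in one stage.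

Now C11-C7 and C8-C4 once more. Once 97% of the stretch of the path in which the bonds change lies behind, the electronic energy at B3LYP-D3(BJ)/def2-SVP in the gas phase has come to 0.1 kcal/mol below the complex of the two partners; C11-C7 measures 1.77 Å (bond order 0.82), C8-C4 measures 1.57 Å (0.93).

From the point at 97% of that stretch the energy has 6.9 kcal/mol yet to fall to the minimum at the product end of the path. Overall the path has a reaction energy that comes to -7.0 kcal/mol between the minima at the two ends of the path, in electronic energy at B3LYP-D3(BJ)/def2-SVP in the gas phase. For steps of this kind the more reliable ωB97M-V/def2-TZVP puts the reaction energy about 6 kcal/mol lower than B3LYP-D3(BJ)/def2-SVP does, which would make it about -13 kcal/mol for this step.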